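Question: for the ring closure `C[Si](C)(C)[N:4]=[N+:3]=[N-:8].Cl[C:1]#[CH:5]>>C[Si](C)(C)[n:4]1[n:3][n:8][cH:5][c:1]1Cl`, what does a forecast made from the structures alone say about the barrier, the lengths of the forming bonds and the position of the transition state, and what does the calculation give for each?

On seeing the structures, the forecaster thought of a thermal cycloaddition in which a chain of three nitrogen atoms adds across a carbon-carbon triple bond. As drawn, N4 carries the trimethylsilyl group and N8 is the free end of the chain; C1 carries the chlorine atom and C5 carries the hydrogen atom. The bonds N4-C1 and N8-C5 form, and the product holds a ring of five atoms in which the silyl group and the chlorine atom stand on neighbouring ring atoms.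

For the barrier, the forecaster reasoned that both molecules would have to bend away from their linear shapes to reach the ring geometry. It thought that this bending should be costly. The forecaster judged the silyl group to be a mild donor and the chlorine atom a mild acceptor, so that it expected no strong polarisation to ease the climb. The forecaster assumed that the closeness of the silyl group and the chlorine atom would add a further small cost.

For the geometry, the forecaster pictured two forming bonds of unequal length. It mistook the free end N8 for the stronger nucleophile, which in an azide is the substituted nitrogen, and reasoned that N8 should approach the hydrogen-bearing C5 more tightly. The forecaster thought that N4 would stay further from C1, since it expected the chlorine atom and the silyl group to keep these two atoms apart. On the position of the transition state, the forecaster argued from the reaction energy it assumed and from the cost of bending, and it concluded that the saddle point should lie in the middle of the path.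

Now the calculation. To fix the names, partner A is `C[Si](C)(C)[N:4]=[N+:3]=[N-:8]`, which bears N3, N4 and N8, and partner B is `[CH:5]#[C:1]Cl`, which bears C1 and C5. The reacting atoms N4, N3, N8, C5 and C1 form a ring of five atoms at the saddle point, and the path has a single stage.

The geometry comes before the energy. The optimised saddle point has N4-C1 measuring 2.14 Å at the transition state. On this distance, the forecast of 2.30 Å for N4-C1 was 0.16 Å too long. The other contact, at the hydrogen-bearing carbon, appears with N8-C5 measuring 2.20 Å. The forecast of 2.15 Å for N8-C5 was 0.05 Å too short, which counts as a hit. Set side by side, N4-C1 at the transition state, 2.14 Å, is shorter than N8-C5, 2.20 Å. The guess that N8-C5 would be the shorter contact does not hold. For scale, the ring once closed shows N4-C1 measuring 1.36 Å at the product end of the path and N8-C5 measuring 1.36 Å.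

How high is the climb to this geometry? A word on conventions: the level is ωB97X-D/def2-TZVP//B3LYP-D3(BJ)/def2-SVP in the gas phase and the energies are given in electronic energy, unless something else is named; a barrier is counted from the complex of the two partners. The calculation finds a barrier of 27.6 kcal/mol in electronic energy above the complex of the two partners at ωB97X-D/def2-TZVP//B3LYP-D3(BJ)/def2-SVP in the gas phase. Against that number, the blind forecast of 24.0 kcal/mol for the barrier in electronic energy above the complex of the two partners at ωB97X-D/def2-TZVP//B3LYP-D3(BJ)/def2-SVP in the gas phase was 3.6 kcal/mol too low. Beyond the saddle point the path ends at the triazole ring, with a reaction energy in electronic energy between the minima at the two ends of the path at ωB97X-D/def2-TZVP//B3LYP-D3(BJ)/def2-SVP in the gas phase that comes to -66.3 kcal/mol.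

What remains is how far the bonding has come at the top of the barrier. Here by bond order is meant the Wiberg bond order in the IAO basis, by charge the IAO charge, at B3LYP-D3(BJ)/def2-SVP. The two new contacts carry a bond order of 0.30 for N4-C1 at the transition state and a bond order of 0.30 for N8-C5. Within the nitrogen chain there is a bond order of 1.52 for N4-N3 and a bond order of 2.11 for N3-N8, and the former triple bond keeps a bond order of 2.51 for C1-C5. Counted as progress, N4-C1 has covered 24% of the way to its product bond order, and N8-C5 has covered 22% of the way to its product bond order. Over both contacts, the two forming bonds have made 23% of their change in bond order on average. As to where the saddle point lies on the path, the blind forecast that the transition state would be central does not hold: this is an early transition state.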